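In the reactant `Fc1cc(F)cc([C:3](/[CH:7]=[CH:9]\[CH3:2])=[O:8])c1`, the carbonyl carbon C3 bears O8, a phenyl ring with fluorine at both meta positions, and the alkene carbon C7. C7 carries one hydrogen and is double-bonded to C9, and C9 carries one hydrogen and the methyl carbon C2, which holds H2. The chain O8, C3, C7, C9, C2 links the carbonyl oxygen to the methyl carbon. The reaction as drawn is `Fc1cc(F)cc([C:3](/[CH:7]=[CH:9]\[CH3:2])=[O:8])c1>>Fc1cc(F)cc(/[C:3](=[CH:7]/[CH:9]=[CH2:2])[OH:8])c1`. As drawn, from left to right, this step is a [1,5] sigmatropic shift of hydrogen from a methyl group, cis to the carbonyl group, to the oxygen of an enone or enal, giving a dienol. In this step the H2-C2 bond breaks and the H2-O8 bond forms. Along the chain, C3-O8 drops to a single bond, C7-C3 rises to a double bond, C9-C7 drops to a single bond, and C2-C9 rises to a double bond. New in the product, the dienol `[CH2:2]=[CH:9]/[CH:7]=[C:3](\[OH:8])c1cc(F)cc(F)c1`, are the hydroxyl group on C3, with the former H2 on O8, and a terminal methylene end at C2. In the steps of this class one molecule passes through the saddle point; either barrier is a height above the reactant at its lowest located minimum; energies, harmonic frequencies and geometries are from B3LYP-D3(BJ)/def2-SVP, gas phase. The zero-point energy is the vibrational energy left at absolute zero; the saddle point's share less the starting point's is added to the electronic barrier. This step's correction, -2.7 kcal/mol, is the barrier with zero-point energy, 24.6 kcal/mol, less the electronic barrier, 27.3 kcal/mol. With 225 of the class's steps counted the median correction is -2.6 kcal/mol; four in five range from -2.8 kcal/mol to -2.5 kcal/mol; the step told here lies inside that range. Taking 2.6 kcal/mol off the electronic barrier of each of these steps gave the one with zero-point energy to within 0.2 kcal/mol in at least four cases in five: the margin to keep. On this step the rule predicts 24.7 kcal/mol, the calculation finds 24.6 kcal/mol, 0.1 kcal/mol away, inside the margin.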